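In `O/[CH:8]=[CH:9]/C=C\[CH:4]=[O:3]>>O[CH:8]1[O:3][CH:4]2C=C[CH:9]21`, a hydroxyl group sits on C8, and the aldehyde group at the other end of the chain holds C4 and O3. In this step, as in every member of its class, a carbon-carbon bond forms, a carbon-oxygen bond forms, a carbon-carbon double bond becomes a single bond and a carbon-oxygen double bond becomes a single bond; the members are steps that start from one molecule, all from a public data set and recomputed here. For the class it counts which bonds change and which of them share an atom, nothing else in the molecule; no member has more than 9 non-hydrogen atoms. The reactant is an open chain of five carbons with no ring. C8 and C9 share the carbon-carbon double bond at the hydroxyl end of the chain, and each of them bears one hydrogen; the hydroxyl group and the rest of the chain are drawn trans across this bond. Another carbon-carbon double bond, drawn cis, joins the two unlabelled carbons between C9 and C4. C4 bears one hydrogen and is double-bonded to O3. In the step, C4-C9 forms between the aldehyde carbon and the inner carbon of the enol unit, and C8-O3 forms between the aldehyde oxygen and the carbon that bears the hydroxyl group. C8-C9 drops to a single bond, and C4-O3 drops to a single bond. The product, `O[CH:8]1[O:3][CH:4]2C=C[CH:9]12`, is an isomer of the reactant with two new four-membered rings fused along C4-C9: one contains the ring oxygen O3, and the other contains the two unlabelled carbons and their double bond. C8 now bears the hydroxyl group and O3, and C4 and C9 each bear three ring bonds and one hydrogen. Electronic energies in the gas phase, barriers from the minimum at the reactant end of the path; both levels on geometries from B3LYP-D3(BJ)/def2-SVP. -10.2 kcal/mol: by so much this step's barrier moves from B3LYP-D3(BJ)/def2-SVP, 77.4 kcal/mol, to ωB97M-V/def2-TZVP, 67.2 kcal/mol. The class's own record, 118 steps computed alike: a median move of -2.7 kcal/mol, eight of ten from -4.7 kcal/mol to -1.2 kcal/mol: this step lies under the lower end of that span. Take the barrier at B3LYP-D3(BJ)/def2-SVP of a next step computed alike and add the median of its class; the barrier at ωB97M-V/def2-TZVP should lie within 2.0 kcal/mol of that: of the steps counted, eight of ten or more bear that out. Taken as it is, this step's barrier at B3LYP-D3(BJ)/def2-SVP misses the one at ωB97M-V/def2-TZVP by 10.2 kcal/mol; the sum with the median, 74.7 kcal/mol, is 7.5 kcal/mol off, outside the allowance. This step is itself among the 118 steps counted.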